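Begin at the reactant end of the path, before any bond has started to change. The whole step as drawn is `C[C:7]1=[C:5](c2ccccc2F)[CH2:1][O:2][S@:3](=O)[CH2:4]1>>C[C:7]([C:5](c1ccccc1F)=[CH2:1])=[CH2:4].O=[S:3]=[O:2]`. The step drawn here, read from left to right, is a retro-hetero-Diels-Alder loss of sulfur dioxide from a sultine to a diene.

Now read the reactant, `C[C:7]1=[C:5](c2ccccc2F)[CH2:1][O:2][S@:3](=O)[CH2:4]1`, atom by atom with me. What do you have? You have a six-membered ring, and you can walk round it: C1, O2, S3, C4, C7, C5, and back to C1. C1 and C4 are methylene carbons, each with two hydrogens and no other group. O2 is the ring oxygen, bonded to C1 on one side and to S3 on the other. S3 is the sulfur; it bears one further oxygen outside the ring, drawn doubly bonded, and it is a stereocentre as drawn. The carbon-carbon double bond of the ring is C7-C5.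

What sits on those two alkene carbons? C7 carries a methyl group. C5 carries a phenyl ring, and that phenyl ring has a fluorine on the carbon next to its point of attachment. No atom in any of the three structures carries a formal charge.

Now go to the other side of the arrow. Which atoms leave? The sulfur departs with O2 and its other oxygen as sulfur dioxide, `O=S=O`. The four carbons C4, C7, C5 and C1 stay as a chain, the diene `[CH2:4]=[C:7](C)[C:5](=[CH2:1])c1ccccc1F`, with the methyl group still on C7 and the fluorophenyl group still on C5. C4 and C1 are its two methylene ends.

Which bonds change? Two bonds break. C4-S3 breaks. C1-O2 breaks. Break those two bonds and the ring is open; no pair of atoms that was unbonded in the reactant becomes bonded in the products. The drawn double bonds then shift. C4-C7 rises to a double bond. C5-C1 rises to a double bond. C7-C5 drops to a single bond. O2-S3 rises to a double bond.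

Look at the neighbours of the two breaking bonds. C4-S3 has a methylene carbon at one end and the sulfur at the other, and that methylene carbon is joined to C7, the carbon with the methyl group. C1-O2 has a methylene carbon at one end and the ring oxygen at the other, and that methylene carbon is joined to C5, the carbon with the fluorophenyl group. At the saddle point the reacting atoms form a ring of six atoms, and its shape is exo.

Counted from the minimum at the reactant end of the path, the energies are electronic, at B3LYP-D3(BJ)/def2-SVP in the gas phase; how far a bond has come is measured by the share made of its change in Wiberg bond order from end to end of the path. 18.9 kcal/mol up to the saddle point, +7.2 kcal/mol from end to end of the path. The saddle point in numbers: C4-S3 2.31 Å (bond order 0.41) and C1-O2 1.96 Å (bond order 0.40). On the mean the two breaking bonds have come 55% of their way at the saddle point; the 276 steps of its class computed alike show a median of 55%, eight of ten between 53% and 57%: this step lies inside that span. Cut in two at their median reaction energy, +7.3 kcal/mol, these steps part so: the less uphill half has its saddle points at a median of 54%, the other half at 56%: in this class the bonds have come less far at the saddle points of the less uphill steps; this step is of the less uphill half. Its class beside two others computed alike, in the order of their median reaction energies; each gives that median and the median of how far the bonds have come at the saddle points: a hydroboration of an alkyne by a free monomeric borane, boron and hydrogen adding to one side over four centres, 92 steps: -48.9 kcal/mol, 28%; a 6 pi electrocyclic ring closure, 176 steps: -22.7 kcal/mol, 40%; this step's class, 276 steps: +7.3 kcal/mol, 55%. In this step's class the bonds have come within 2 points of the class's median in eight of ten or more of the steps: so much to allow for on a next step of the class; less far the less uphill that next step is.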